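`CC(C)/[CH:2]=[S+:8]/[O-:5].C[C:9](C)=[CH2:1]`

Study note, for when I come back to this step. The sulfine carbon C2 carries one hydrogen and an isopropyl group. Its neighbour S8 holds the formal positive charge, with O5 attached as the formal negative end. So the three-atom unit runs C2, S8, O5, with a double bond drawn between C2 and S8. On the other partner, C9 bears two methyl groups and C1 is a bare methylene end, and a double bond joins them. C1 carries only its two hydrogens, while C9 has no hydrogen at all. Drawn out, the reaction is `CC(C)/[CH:2]=[S+:8]/[O-:5].C[C:9](C)=[CH2:1]>>CC(C)[C@@H:2]1[S:8][O:5][C:9](C)(C)[CH2:1]1`. The step drawn here, read from left to right, is a 1,3-dipolar cycloaddition of a sulfine (a thiocarbonyl oxide) to an alkene.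

Reading the two sides against each other: C2 is joined to C1 and O5 is joined to C9, so two bonds form, C2-C1 and O5-C9. C2-S8 drops to a single bond, and C1-C9 drops to a single bond. The ring on the right has five atoms, in the order C2, S8, O5, C9, C1. S8 sits between C2 and O5 there, and neither S8 nor O5 carries a formal charge on that side. The isopropyl group stays on C2 and both methyl groups stay on C9, so the new ring carries them at two of its carbons, with C1 as the ring methylene. The drawing on the right also gives C2 a defined stereocentre.

The path has a single stage. Note to self on conventions: the level is B3LYP-D3(BJ)/def2-SVP in the gas phase and the energies are given in electronic energy, unless something else is named; a barrier is counted from the complex of the two partners. Bond orders are Wiberg bond orders in the IAO basis and charges are IAO charges.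

The atoms to watch are C2 and C1 on one side, O5 and C9 on the other. 26% into the stretch of the path in which the bonds change, the electronic energy at B3LYP-D3(BJ)/def2-SVP in the gas phase stands at 12.4 kcal/mol above the complex of the two partners; C2-C1 is 2.39 Å long (bond order 0.19), O5-C9 is 2.50 Å long (0.11).

With C2-C1 and O5-C9 in mind, where does the transition state lie? The transition state comes at 41% of the stretch of the path in which the bonds change. How far have C2-C1 and O5-C9 come at the transition state? The two forming bonds have made 32% of their change in bond order at the transition state, on average: by that measure (under 40% early, over 60% late) it is early; where it lies on the way, in per cent of the stretch, is another measure. How high is the barrier to forming C2-C1 and O5-C9? The saddle point comes out with a 14.5 kcal/mol barrier in electronic energy above the complex of the two partners at B3LYP-D3(BJ)/def2-SVP in the gas phase. Beside it stands a 21.4 kcal/mol barrier in electronic energy above the complex of the two partners at ωB97M-V/def2-TZVP//B3LYP-D3(BJ)/def2-SVP in the gas phase.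

Now C2-C1 and O5-C9 once more. 76% into the stretch of the path in which the bonds change, the electronic energy at B3LYP-D3(BJ)/def2-SVP in the gas phase stands at 6.2 kcal/mol below the complex of the two partners; C2-C1 is 1.71 Å long (bond order 0.90), O5-C9 is 1.97 Å long (0.62). The point at 76% of that stretch is not the path's end: its energy stands 30.8 kcal/mol above the minimum at the product end of the path. For the step overall, the calculation gives a reaction energy of -37.0 kcal/mol in electronic energy between the minima at the two ends of the path at B3LYP-D3(BJ)/def2-SVP in the gas phase. Oxidised sulfur needs a larger basis than def2-SVP. B3LYP-D3(BJ)/def2-SVP puts this step's reaction energy too low: on the same geometries ωB97M-V/def2-TZVP gives -32.1 kcal/mol.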